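How high is the barrier when one aromatic ring must swing past its neighbour? We take that question to the board and begin from the drawings, reading each axis and the atoms that flank it before we touch an energy. The source of the energies and geometries is OrbMol v2, which is a neural network potential.

Our first drawing is compound P, `c1[c:3]([c:6]([cH:5]cc1)-[c:1]1[c:2]([O:7]Cc2n(C)ncn2)nn2[c:4]1cnnc2-c1c(cccc1)F)C(F)(F)F`, and we mark its axis. The bond C1-C6 joins a fused pair of nitrogen-bearing rings to a benzene ring. The chain beyond O7 ends in a triazole ring with a methyl group, and a fluorophenyl ring sits further out on the fused pair. Of the four atoms beside the axis of compound P, C4 belongs to a fused ring, C2 bears an ether oxygen, C5 bears a hydrogen and C3 bears a trifluoromethyl group.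

Next on the board is compound Q, `C(CCC)N(CC)c1c2[c:14]([n:16](-[c:10]3[c:15](cc(c[cH:13]3)C(C)C)Br)[c:9](n2)C(F)(F)F)[n:11]c(C)n1`. The bond N16-C10 runs from a ring nitrogen of a fused pair to a benzene ring, and that benzene ring carries an isopropyl group further round. Away from the axis, the fused pair holds a methyl group and an amino nitrogen with butyl and ethyl arms. Of the four atoms beside the axis of compound Q, C15 bears a bromine, C13 bears a hydrogen, C14 belongs to a fused ring and C9 bears a trifluoromethyl group.

The last drawing is compound R, `[c:20]12ccc(C(O)=O)cc2n[c:22](C(F)(F)[F:24])[n:21]1-[c:23]1[cH:17]c2c(C(C)(C)CCC2(C)C)c[c:18]1OCCCCC`. The bond N21-C23 runs from a benzimidazole nitrogen to a benzene ring, and that ring is itself fused to a saturated carbon ring dressed with methyl groups. A pentyl chain runs out from the oxygen at C18, and a carboxylic acid sits on the benzimidazole. Of the four atoms beside the axis of compound R, C18 bears an ether oxygen, C17 bears a hydrogen, C22 bears a trifluoromethyl group and C20 belongs to a fused ring.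

In each the step is the passage of two joined aromatic rings through one plane. How do the barriers of these molecules rank? To answer, we walk each one through that plane, edge by edge, and write down which atoms meet. Going through the plane brings C2 of compound P past C5 and C4 past C3. On the edge where C2 of compound P faces C5, the closest contact at the saddle point is O7···H5 at 1.90 Å. In the form it leaves the twist of one ring against the other of compound P is about 75°, at the transition state 0°, in the form it reaches about 75°.

We move along the board. In the flat form of compound Q C14 lines up with C13, and C9 with C15. Where C14 of compound Q passes C13, N11···H13 closes to 1.93 Å in the transition structure. The twist of one ring against the other of compound Q reads 12° at the saddle, against about 85° in the form it leaves and about 85° in the form it reaches.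

The last drawing gets the same treatment. Going through the plane brings C22 of compound R past C17 and C20 past C18. Where C22 of compound R passes C17, the nearest approach is F24···H17 at 2.02 Å. In the form it leaves the twist about N21-C23 of compound R is about 75°, at the transition state 12°, in the form it reaches about 70°.

Now we draw the energy scale beside the structures. Barriers start from the starting minimum, as gas-phase electronic energy. The path tops out at a saddle point 15.2 kcal/mol above the start for compound P. Each barrier comes from one starting conformer only. With that on the board, we add a saddle point 25.8 kcal/mol above the start for compound R, and then we write a barrier of 35.4 kcal/mol for compound Q. The barriers rise in the order compound P, compound R, compound Q.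

We finish each path by comparing its ends. The end minus the start of compound P comes to 0.8 kcal/mol, and the two count as level. The end minus the start of compound Q is 0.3 kcal/mol, too little to call one the lower. The end minus the start of compound R is 0.1 kcal/mol, too little to call one the lower. These molecules differ in more than the groups next to the axis.

We leave that note beside the ranking. One way over the top was located for each molecule, and others may exist. One last line goes at the foot of the board, for the source of these energies. The potential aims to copy ωB97M-V with def2-TZVPD.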